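In the reaction `[H]/N=C/N(C)C[CH2:3][CH2:9][OH:8]>>[H]/[O+:8]=[C-:9]\[H].[H]/N=C/N(C)C[CH3:3]`, C3-H9 forms, C9-H9 breaks and C9-C3 breaks. What is called its class here: steps of two public data sets, computed anew, whose bonds form, break and change in order between the same elements and in the same pattern as this one's.

The reactant is a single open-chain molecule with no ring as drawn and no formal charge. At one end stands an amidine: a carbon bearing a hydrogen is double-bonded to a nitrogen that carries a hydrogen and single-bonded to a second nitrogen. This second nitrogen holds a methyl group and a chain of three carbons that ends in a hydroxyl group. Counted outward from the nitrogen, the chain runs through an unlabelled methylene carbon, then C3, then C9. C3 is a methylene carbon, bonded to the unlabelled methylene carbon and to C9, with two unnamed hydrogens. C9 bears O8, H9 and another hydrogen. O8 bears the hydroxyl hydrogen. Neither nitrogen carries a labelled atom, and the amidine and the methyl group are untouched as drawn.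

In the same step, C9-O8 rises to a double bond. One molecule gives two. C3 now bears three hydrogens, the former H9 among them, and the chain on nitrogen has become an ethyl group. The second product is hydroxycarbene, a fragment of one carbon: C9 now bears a single hydrogen and is double-bonded to O8, which keeps its hydrogen. It is drawn with a formal negative charge on C9 and a formal positive charge on O8. At the saddle point three of the four named atoms, C3, C9 and H9, form a ring, and C9-O8 lies outside it.

Gas phase, electronic energies, barriers from the minimum at the reactant end of the path; the geometries come from B3LYP-D3(BJ)/def2-SVP. The barrier of this step: 90.5 kcal/mol at M06-2X/def2-TZVP; 89.5 kcal/mol at ωB97M-V/def2-TZVP; the move, -1.0 kcal/mol. Among the 223 steps of its class computed alike the median move is -0.8 kcal/mol; between -2.2 kcal/mol and -0.2 kcal/mol lie eight of ten: this step lies inside that span. What to allow for on a next step of this class computed alike: 1.4 kcal/mol around the barrier at M06-2X/def2-TZVP with the class's median added, as in eight of ten or more of these steps. This step's own sum, 89.7 kcal/mol, misses its barrier at ωB97M-V/def2-TZVP by 0.2 kcal/mol: within the allowance; taken as it is, the barrier at M06-2X/def2-TZVP misses that at ωB97M-V/def2-TZVP by 1.0 kcal/mol; this step is one of the 223 steps counted.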